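`O=[c:7]1[o:2][c:4](-c2ccc(C3OCCO3)o2)[n:5][s:9]1`

The five-membered ring of the reactant holds O2, C4, N5, S9 and C7. C7 carries the carbonyl oxygen and sits between O2 and S9. C4 sits between O2 and N5 and bears a furan ring. That furan carries an acetal ring at its other position next to the furan oxygen.

Drawn in full, the step is `O=[c:7]1[o:2][c:4](-c2ccc(C3OCCO3)o2)[n:5][s:9]1>>O=[C:7]=[O:2].c1cc([C:4]#[N+:5][S-:9])oc1C1OCCO1`. As drawn, from left to right, this step is a loss of carbon dioxide from a 1,3,4-oxathiazol-2-one to a nitrile sulfide.

Two bonds break, C4-O2 and S9-C7, and C7-O2 rises to a double bond. No new bond joins atoms that were apart.

The forecaster expected the ring to split in one stage through a single transition state. The forecaster reasoned that the high-energy nitrile sulfide should make the splitting costly even with stable carbon dioxide released. The furan ring should lower that cost somewhat through conjugation with the developing carbon-nitrogen triple bond.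

The forecaster reasoned that S9-C7 should be the weaker bond and that stretching it should let sulfur take up negative charge. It expected C4-O2 to be stiffened by conjugation and to follow S9-C7. The forecaster expected a roughly thermoneutral to mildly endothermic step, so it reasoned that the transition state should be central.

Barriers are counted from the minimum at the reactant end of the path; unless something else is named they are given in electronic energy, in the gas phase, at B3LYP-D3(BJ)/def2-SVP. Bond orders are Wiberg bond orders in the IAO basis. The two bonds to read are C4-O2 and S9-C7. In the calculation, at 1% of the stretch of the path in which the bonds change the electronic energy at B3LYP-D3(BJ)/def2-SVP in the gas phase is 5.8 kcal/mol above the minimum at the reactant end of the path, with C4-O2 at 1.44 Å (bond order 0.97), S9-C7 at 1.85 Å (0.98).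

Where does the transition state lie? The transition state lies at 50% of the stretch of the path in which the bonds change. The blind forecast that the transition state would be central does not hold: the two breaking bonds have made 62% of their change in bond order at the transition state, on average: by that measure (under 40% early, over 60% late) it is late; where it lies on the way, in per cent of the stretch, is another measure.

How high is the barrier? The calculation gives a 43.1 kcal/mol barrier in electronic energy above the minimum at the reactant end of the path at ωB97M-V/def2-TZVP//B3LYP-D3(BJ)/def2-SVP in the gas phase. Beside it stands a 34.9 kcal/mol barrier in electronic energy above the minimum at the reactant end of the path at B3LYP-D3(BJ)/def2-SVP in the gas phase. The blind forecast of 36.0 kcal/mol for the barrier in electronic energy above the minimum at the reactant end of the path at B3LYP-D3(BJ)/def2-SVP in the gas phase came out 1.1 kcal/mol too high, which counts as a hit.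

Do C4-O2 and S9-C7 change together or one after the other? C4-O2 reaches half of its change at 34% of the stretch of the path in which the bonds change, and S9-C7 reaches half of its change at 49% of that stretch. At the transition state, C4-O2 is further along than S9-C7. The blind forecast that S9-C7 would change before C4-O2 along the path has the numbers leaning against it: they put C4-O2 ahead, though not by enough on every measure for a firm call.

On the shape of the path, the forecast that the path would run in one stage holds: along the path the bonds change in one stage.

Returning to C4-O2 and S9-C7, at 98% of the stretch of the path in which the bonds change the electronic energy at B3LYP-D3(BJ)/def2-SVP in the gas phase is 19.6 kcal/mol above the minimum at the reactant end of the path, with C4-O2 at 2.46 Å (bond order 0.02), S9-C7 at 2.70 Å (0.10).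

The point at 98% of that stretch is not the path's end: its energy stands 12.1 kcal/mol above the minimum at the product end of the path. The step carries a reaction energy of 7.5 kcal/mol in electronic energy between the minima at the two ends of the path at B3LYP-D3(BJ)/def2-SVP in the gas phase. On the same geometries the more reliable ωB97M-V/def2-TZVP gives this step a reaction energy of +17.6 kcal/mol.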